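What happens to this trifluoromethyl cyclobutenone when its ring opens, and how high is the barrier for that step?

Let us begin with the step as drawn: `O=[C:6]1[CH:5]=[C:7](C(F)(F)F)[CH2:4]1>>O=[C:6]=[CH:5][C:7](C(F)(F)F)=[CH2:4]`. Take the left side atom by atom. C6 is the carbonyl carbon, and its oxygen stands outside the ring. On one side of C6 lies C4, a methylene carbon with two hydrogens. On the other side lies C5, which carries one hydrogen and is joined by a double bond to C7. C7 carries the trifluoromethyl group and is also bonded to C4, so a ring of four carbons closes. C7 is the ring atom with no bond to C6. The group therefore stands next to C4 and next to C5, and on neither end of the bond between C6 and C4.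

Now read the right side as a chain: oxygen, C6, C5, C7, C4. The ring is gone, so C6-C4 breaks. One bond breaks here and none forms. C6-C5 rises to a double bond, which gives C6 two double bonds, one to oxygen and one to C5: this end of the chain is a ketene. C7-C4 rises to a double bond, which makes C4 a methylene end. C5-C7 drops to a single bond. With curved arrows the bookkeeping takes two electron pairs: the pair of C6-C4 goes over to C7-C4, and the second pair of C5-C7 goes over to C6-C5. Each of the carbons C6, C5, C7 and C4 belongs to two of the bonds that change. Every hydrogen stays on its carbon, and the oxygen and the trifluoromethyl group stay on theirs.

So how high is the pass between these two structures?

No structure was relaxed in a solvent: each number there rests on single points at the gas-phase geometries and is set against the gas phase; energies are electronic, at B3LYP-D3(BJ)/def2-SVP, the barrier counted from the minimum at the reactant end of the path; 0.5 kcal/mol or less counts as about the same. The ring opening comes out of the calculation with a barrier of 25.4 kcal/mol in the gas phase. For acetonitrile, the conductor-like model raises the barrier by 1.5 kcal/mol; SMD raises it by 2.4 kcal/mol. For toluene, the conductor-like model raises the barrier by 0.8 kcal/mol; SMD raises it by 1.8 kcal/mol. Of the two solvents in the conductor-like model, acetonitrile gives the higher barrier, by 0.7 kcal/mol. By charge is meant the IAO charge. The labelled atoms are the ring carbons C6, C5, C7 and C4 as drawn, where C6-C4 breaks, C6-C5 and C7-C4 rise to double bonds, and C5-C7 drops to a single bond. At the transition state the labelled atoms bear 0.19 e more charge, signs aside, than at the reactant end of the path. In every 100 steps computed alike whose labelled atoms bear over 0.10 e more charge, signs aside, at the transition state, acetonitrile in the conductor-like model lowers the barrier in 64, raises it in 16 and leaves it about the same in 20: this step belongs to the 16 with the higher barrier; in SMD acetonitrile raises this step's barrier.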